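The forecaster could see the two drawn molecules, the product ring, the list of bonds that change, and the method by which the energies were to be obtained. It could see no length, no energy and no bond order. The reaction on the page is `C[CH:6]=[N+:4]=[N-:3].C/[CH:5]=[CH:8]/C=O>>C[C@H:6]1[N:4]=[N:3][C@H:5](C)[C@H:8]1C=O`, and partner A is `C[CH:6]=[N+:4]=[N-:3]`, which bears N3, N4 and C6, and partner B is `C/[CH:5]=[CH:8]/C=O`, which bears C5 and C8. Read off the drawing, C6-C8 forms and N3-C5 forms, and the product is a five-membered ring. In partner B, C8 carries the aldehyde group and C5 carries a methyl group. In partner A, C6 carries a methyl group and N3 is the terminal nitrogen.

The forecaster reasoned that C6 would pair best with the enal carbon remote from the aldehyde. It reasoned that the pairing asked about, carbon to C8 and nitrogen to C5, should therefore be the poorer orbital match. The forecaster expected a barrier above that of a well-matched addition, and it thought that the cost of bringing two free molecules into one would come on top of that. For the geometry, the forecaster argued that the poorer polarization should leave the two new bonds close to each other in progress. It guessed that the carbon-carbon contact would be the shorter one, because it thought that carbon-carbon bonding should develop sooner than nitrogen-carbon bonding in a dipole of this kind. The forecaster concluded that the raised barrier should place the transition state in the middle of the path.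

Now the calculation. At the saddle point the reacting atoms form a ring of five atoms, the enal is s-trans, and the path has a single stage. The carbon-carbon contact comes out with C6-C8 measuring 2.30 Å at the transition state, against C6-C8 measuring 1.55 Å at the product end of the path. On that distance, the blind forecast of 2.25 Å for C6-C8 at the transition state came out 0.05 Å too short, which counts as a hit. The nitrogen end of partner A is found with N3-C5 measuring 2.12 Å, and the finished ring has N3-C5 measuring 1.49 Å at the product end of the path. The blind forecast of 2.40 Å for N3-C5 at the transition state came out 0.28 Å too long.

How far have the bonds come at that point? A word on terms is needed here: by bond order is meant the Wiberg bond order in the IAO basis, by charge the IAO charge, at B3LYP-D3(BJ)/def2-SVP. The optimised saddle point has a bond order of 0.31 for C6-C8 at the transition state and a bond order of 0.38 for N3-C5. The guess that the carbon-carbon contact would be shorter and develop sooner does not hold: N3-C5 is shorter and has the higher bond order. Counted as a share of the whole change, on average the two forming bonds stand at 35% of their change in bond order. The bonds inside the two partners have moved as well: the structure shows a bond order of 1.30 for C6-N4, a bond order of 2.22 for N4-N3 and a bond order of 1.44 for C8-C5. As to where the saddle point lies on the path, the blind forecast that the transition state would be central does not hold: this is an early transition state.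

What does it cost to get there? For the energies, the level is ωB97M-V/def2-TZVP//B3LYP-D3(BJ)/def2-SVP in the gas phase and the energies are given in free energy (low modes after Grimme, 1 atm), unless something else is named; a barrier is counted from the separated molecules. Splitting the electronic climb into its parts, the 20.1 kcal/mol of electronic energy to distort partner A, the 8.3 kcal/mol of electronic energy to distort partner B and the electronic interaction energy of -20.5 kcal/mol between them add up to the barrier of 7.9 kcal/mol in electronic energy above the separated molecules at B3LYP-D3(BJ)/def2-SVP in the gas phase. On the orbital side, the gap from the HOMO of partner B to the LUMO of partner A at B3LYP-D3(BJ)/def2-SVP, 5.7 eV, is larger than the gap from the HOMO of partner A to the LUMO of partner B at B3LYP-D3(BJ)/def2-SVP, 4.0 eV. The surroundings can be tried too: going from the gas phase to a conductor-like polarizable continuum model of toluene at B3LYP-D3(BJ)/def2-SVP, in electronic energy, moves the barrier, counted from the separated molecules, by 0.5 kcal/mol, which counts as about the same. In the other medium, going from the gas phase to a conductor-like polarizable continuum model of acetonitrile at B3LYP-D3(BJ)/def2-SVP, in electronic energy, moves the barrier, counted from the separated molecules, by 1.0 kcal/mol, which counts as about the same. The ring itself is reached with a -18.1 kcal/mol reaction energy in free energy (low modes after Grimme, 1 atm) between the separate, relaxed molecules of the two sides at ωB97M-V/def2-TZVP//B3LYP-D3(BJ)/def2-SVP in the gas phase. The choice of method is the remaining question for the climb: on the geometries optimised at B3LYP-D3(BJ)/def2-SVP, the saddle point's and those of the minima on both sides, the barrier in free energy (low modes after Grimme, 1 atm) above the separated molecules in the gas phase comes to 23.0 kcal/mol at B3LYP-D3(BJ)/def2-SVP, 22.0 kcal/mol at PBE0-D3(BJ)/def2-SVP, 24.0 kcal/mol at PBE0-D3(BJ)/def2-TZVP, 28.9 kcal/mol at ωB97X-D/def2-TZVP and 26.5 kcal/mol at ωB97M-V/def2-TZVP. Regarding this last value, the blind forecast of 27.0 kcal/mol for the barrier in free energy (low modes after Grimme, 1 atm) above the separated molecules at ωB97M-V/def2-TZVP//B3LYP-D3(BJ)/def2-SVP in the gas phase came out 0.5 kcal/mol too high, which counts as a hit.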